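What is the barrier of the step `O=[CH:9][CH2:3]O.C[C:4](O)=[O:2]>>C[C@@:4](O)([O:2][CH:9]=O)[CH2:3]O` in each of two calculations on one set of geometries, how does this step stand in its class, and what allowance applies to a next step of the class? The aldehyde carbon C9 of glycolaldehyde bears a hydrogen and a doubly bonded oxygen, and its neighbour C3 is a methylene carbon bearing a hydroxyl group. The carboxyl carbon C4 of acetic acid bears a methyl group, a hydroxyl group and the doubly bonded oxygen O2. A class here gathers steps in which the same bonds change; in this step a carbon-carbon bond forms, a carbon-oxygen bond forms, a carbon-carbon bond breaks and a carbon-oxygen double bond becomes a single bond; its fellow members are steps that start from two molecules, from a public data set, recomputed here. The class takes in which changing bonds share an atom and leaves out all else in a structure; in size the members go up to 10 non-hydrogen atoms. The carbon skeleton of glycolaldehyde is cut here: C3-C9 breaks, and C3 becomes attached to the carboxyl carbon as C3-C4 forms. C9 finds its new partner in O2, where C9-O2 forms, and C4-O2 drops to a single bond. At the saddle point the reacting atoms C3, C4, O2 and C9 form a ring of four atoms. In the product C4 is a saturated carbon with four different groups: methyl, hydroxyl, the hydroxymethyl group that C3 brings, and O2, which now bears the formyl group of C9. Both barriers are electronic energies in the gas phase, counted from the separated molecules, on geometries from B3LYP-D3(BJ)/def2-SVP. This step's barrier reads 76.3 kcal/mol at B3LYP/def2-SVP and 70.2 kcal/mol at B3LYP-D3(BJ)/def2-SVP, a move by -6.1 kcal/mol. In its class, 73 steps computed alike, the same change comes to -5.4 kcal/mol in the median and to between -7.3 kcal/mol and -4.3 kcal/mol in eight of ten: this step lies inside that span. For a next step of this class computed alike, add the class's median to its barrier at B3LYP/def2-SVP and allow 1.9 kcal/mol either way for the barrier at B3LYP-D3(BJ)/def2-SVP: in the class itself that held for eight of ten or more of the steps. For this step the sum of 76.3 kcal/mol and the median is 70.9 kcal/mol; the barrier at B3LYP-D3(BJ)/def2-SVP is 70.2 kcal/mol, 0.7 kcal/mol away, within the allowance; without the median the distance is 6.1 kcal/mol. This step belongs to the 73 steps counted.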